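`[O:7]=[CH2:5].C[CH2:8][NH:2]N`

Keep four pairs of labels in view, C5-H8, O7-H2, H8-C8 and H2-N2, the bonds to be made and broken, as you read this reaction: `[O:7]=[CH2:5].C[CH2:8][NH:2]N>>[OH:7][CH3:5].C/[CH:8]=[N:2]\N`. This step is classed by the bonds that change in it: a carbon-hydrogen bond forms, a hydrogen-oxygen bond forms, a carbon-hydrogen bond breaks, a hydrogen-nitrogen bond breaks, a carbon-nitrogen single bond becomes a double bond and a carbon-oxygen double bond becomes a single bond; the other members are steps that start from two molecules, taken from a public data set and computed anew, that share this pattern. Membership goes by the changing bonds and by which of them share an atom, not by what else the molecules bear; the largest member has 9 non-hydrogen atoms.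

What are you looking at on the left? `[CH2:5]=[O:7]` is formaldehyde: C5 carries two hydrogens and a double bond to O7, and O7 carries nothing else. `C[CH2:8][NH:2]N` is ethylhydrazine: C8 carries a methyl group, a hydrogen besides H8, and N2, while N2 carries H2 and an amino group. Where does each named hydrogen end up? H8 starts on C8 and ends on C5; H2 starts on N2 and ends on O7. What do the reacting atoms make at the saddle point? They form a ring of six atoms: C5, O7, H2, N2, C8 and H8. And what is new on the right? C5-O7 drops to a single bond and C8-N2 rises to a double bond. In `[CH3:5][OH:7]`, methanol, C5 bears three hydrogens and O7 bears the former H2. In `C/[CH:8]=[N:2]\N`, the hydrazone of acetaldehyde, C8 bears the methyl group and one hydrogen, and N2 bears the amino group alone.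

Counted from the separated molecules: electronic energies, gas phase, geometries from B3LYP-D3(BJ)/def2-SVP throughout. This step's barrier is 27.6 kcal/mol at M06-2X/def2-TZVP and 28.7 kcal/mol at ωB97M-V/def2-TZVP: it moves by +1.1 kcal/mol. Among the 47 steps of its class computed alike the median move is +1.3 kcal/mol; between +0.7 kcal/mol and +2.2 kcal/mol lie eight of ten: this step lies inside that span. An estimate for a next step of the class computed alike: its barrier at M06-2X/def2-TZVP and the class's median on top, 0.9 kcal/mol either way, for the barrier at ωB97M-V/def2-TZVP; eight of ten or more of the counted steps bear that out. If nothing is added, this step's barrier at M06-2X/def2-TZVP is 1.1 kcal/mol off the one at ωB97M-V/def2-TZVP; once the median is added the distance is 0.2 kcal/mol (the sum: 28.9 kcal/mol): within the allowance. This step is itself among the 47 steps counted.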